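The bonds to be made in `C/[N+:4]([CH2-:6])=[CH:7]\C#N.COC(=O)[CH:3]=[CH2:2]>>COC(=O)[C@H:3]1[CH2:6][N:4](C)[C@H:7](C#N)[CH2:2]1` are C7-C2 and C6-C3, two new bonds, and the ones to be reduced are C2-C3 and N4-C7, which drop to single bonds. The step drawn here, read from left to right, is a 1,3-dipolar cycloaddition of an azomethine ylide to an alkene.

The left-hand partner, `C/[N+:4]([CH2-:6])=[CH:7]\C#N`, is the azomethine ylide, and its three reacting atoms run C6, N4, C7. C6 is a methylene end with a formal negative charge, bonded to N4. N4 bears a formal positive charge and a methyl group, and it is joined to C7 by a double bond as drawn. C7 bears one hydrogen and a cyano group. The second partner, `COC(=O)[CH:3]=[CH2:2]`, is the alkene, a methyl ester. C2 is its unsubstituted end, with two hydrogens, and C3 bears one hydrogen and the ester group, attached through the carbonyl carbon.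

Each end of the ylide meets one end of the alkene. C7, the carbon with the cyano group, bonds to C2, the unsubstituted end of the alkene. C6, the methylene end of the ylide, bonds to C3, the carbon with the ester group. No bond is lost outright in this step: every atom of both reactants stays in the one product. C6-N4 is drawn as a single bond in the ylide and in the product alike. The formal charges on C6 and N4 are absent from the drawn product, where N4 is joined to C7 by a single bond and keeps its methyl group.

The product, `COC(=O)[C@H:3]1[CH2:6][N:4](C)[C@H:7](C#N)[CH2:2]1`, is a saturated five-membered ring with one nitrogen. Going round it, the atoms are C3, C6, N4, C7 and C2. C3 and C7 are stereocentres as drawn, each bearing one hydrogen, and C6 and C2 are the two methylene groups of the ring. The cyano group and the ester group stand on ring carbons separated by C2.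

The transition state of this step is exo, with the ester carbonyl group s-cis to the C2-C3 double bond. The path was followed from this saddle point down to both ends. How far have C7-C2 and C6-C3 come at the saddle point, and where does that stand among steps of the same class?

At B3LYP-D3(BJ)/def2-SVP in the gas phase: electronic energies, counted from the complex of the two partners; a bond's progress is the share made of its change in Wiberg bond order between the path's two ends. This step's barrier is 1.3 kcal/mol and its reaction energy -44.2 kcal/mol. The saddle point in numbers: C7-C2 2.34 Å (bond order 0.28) and C6-C3 2.56 Å (bond order 0.20). On the mean the two forming bonds have come 20% of their way at the saddle point; the 258 steps of its class computed alike show a median of 27%, eight of ten between 20% and 30%: this step lies at the lower edge of that span, within a point of its end. Up to a reaction energy of -43.0 kcal/mol, their median, these steps make up the more downhill half, with saddle points at a median of 26%; the other half at 27%: within a point of each other: in this class the two halves do not part; this step is of the more downhill half. Three classes computed alike, in the order of their median reaction energies, each with that median and with the median of how far the bonds have come at its saddle points: this step's own class, 258 steps: -43.0 kcal/mol, 27%; 120 steps of the kind a propargyl Claisen-type [3,3]-sigmatropic rearrangement to an allene: -24.9 kcal/mol, 38%; 46 steps of the kind a 1,3-shift of a silyl group from nitrogen to oxygen: +9.2 kcal/mol, 51%. A next step of this step's class has 7 points to allow for around the class's median: eight of ten or more of its steps keep within that. For steps of this kind the more reliable ωB97M-V/def2-TZVP puts the reaction energy about 9 kcal/mol lower than B3LYP-D3(BJ)/def2-SVP does, which would make it about -53 kcal/mol for this step. At ωB97M-V/def2-TZVP the median reaction energy for this step's class would be about -52 kcal/mol in place of -43.0 kcal/mol.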